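`C[C:3](=[CH2:1])[CH-:9][N+:8]#[C:5]C1OCCO1>>C[C:3]1=[CH:9][N:8]=[C:5](C2OCCO2)[CH2:1]1`

`COC(=O)c1ccc([C:5]#[N+:8][CH-:9][C:3](C)=[CH2:1])cc1>>COC(=O)c1ccc([C:5]2=[N:8][CH:9]=[C:3](C)[CH2:1]2)cc1`

The two reactions drawn here belong to one class: read from left to right, each is a 1,5-electrocyclisation of a C-vinyl nitrile ylide.

The 1,3-dioxolan-2-yl member and the 4-(methoxycarbonyl)phenyl member share one open chain of five heavy atoms. Its methylene end, C1, is double-bonded to C3, which carries a methyl group. C3 is joined by a single bond to C9, a carbon with one hydrogen and a formal negative charge. C9 is bonded to N8, which has a formal positive charge, and N8 is triply bonded to C5. The same changes are drawn in both reactions. C1-C5 forms, and it is the one new bond; as drawn, no bond breaks. C3-C1 drops to a single bond, C9-C3 rises to a double bond, and C5-N8 goes from triple to double. The one group that is changed stands directly on C5, an atom that gains a bond. The 1,3-dioxolan-2-yl group is a saturated five-membered ring with two oxygen atoms. The ring carbon between those oxygens is bonded to C5. The 4-(methoxycarbonyl)phenyl group is a benzene ring bonded to C5, with a methyl ester group at the ring position opposite. Each product is a neutral five-membered ring with one nitrogen atom. In it, C1 is the ring methylene, the methyl group remains on C3, and the changed group remains on C5.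

No lower barrier is named where the two lie within 1.0 kcal/mol; the two barriers have one kind of zero: the reactant at its lowest located minimum; the level B3LYP-D3(BJ)/def2-SVP and the gas phase hold for every barrier here; the geometries come from B3LYP-D3(BJ)/def2-SVP for both kinds of energy, the harmonic frequencies from the same level; a free energy here means 298.15 K and an ideal gas at 1 atm for every molecule.

The 1,3-dioxolan-2-yl member comes to a barrier of 15.2 kcal/mol in electronic energy, the 4-(methoxycarbonyl)phenyl member to one of 12.6 kcal/mol: the two lie 2.6 kcal/mol apart, and the 4-(methoxycarbonyl)phenyl member has the lower barrier.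

For the 1,3-dioxolan-2-yl member the barrier in free energy is 15.8 kcal/mol, for the 4-(methoxycarbonyl)phenyl member it is 13.4 kcal/mol; the 4-(methoxycarbonyl)phenyl member's is the lower by 2.4 kcal/mol.

From electronic energy to free energy the 1,3-dioxolan-2-yl member's barrier moves by +0.6 kcal/mol and the 4-(methoxycarbonyl)phenyl member's by +0.8 kcal/mol; the gap, the 4-(methoxycarbonyl)phenyl member's barrier less the 1,3-dioxolan-2-yl member's, goes from -2.6 kcal/mol to -2.4 kcal/mol: a move of 0.2 kcal/mol.

Among 112 counted pairs that 98 reactions of the class form, a gap moves by 0.4 kcal/mol in the median where a barrier moves by 0.8 kcal/mol (sizes alone), and by 1.1 kcal/mol or less in eight pairs of ten; 57 of the pairs have a gap that is called in electronic energy: in free energy the order is kept in 43 of these, turned round in 1 and too close to call in 13; this pair is among those counted.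

For a further pair of this class, what the gap is in electronic energy serves as the estimate in free energy, and 1.1 kcal/mol is what eight of ten keep within; a single barrier is another matter: its median move, 0.8 kcal/mol, is at least twice the gap's, 0.4 kcal/mol; none of these numbers says how accurate the harmonic treatment is.

For this pair the gap's move is 0.2 kcal/mol: within the 1.1 kcal/mol of eight in ten; and the order stands: the lower barrier is the 4-(methoxycarbonyl)phenyl member's in electronic energy and in free energy.

How often such an estimate holds was counted on some computed cases of the class; for further cases it may hold less often.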